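The question is how the step `c1ccc([C:2]#[N+:7][S-:6])cc1.C1COC(C[C:5]#[CH:9])O1>>c1ccc(-[c:2]2[n:7][s:6][cH:9][c:5]2CC2OCCO2)cc1` runs along its path from the two partners to the ring on the right, and how high its barrier stands.

In the left-hand molecule, `c1ccc([C:2]#[N+:7][S-:6])cc1`, a phenyl ring sits on C2, and C2 is joined to N7 by a triple bond. S6 hangs on N7 and has no other neighbour; N7 carries the formal positive charge and S6 the formal negative charge. In the other molecule, `C1COC(C[C:5]#[CH:9])O1`, C5 and C9 are the two carbons of a triple bond. C9 is the terminal carbon and carries one hydrogen, while C5 carries a methylene group. That methylene group is attached to a five-membered ring with two oxygen atoms.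

Two bonds form: C2-C5 and S6-C9. The carbon end of the first molecule thus pairs with the inner alkyne carbon, and the sulfur end pairs with the terminal one. In the product, `c1ccc(-[c:2]2[n:7][s:6][cH:9][c:5]2CC2OCCO2)cc1`, C2, N7, S6, C9 and C5 stand in one ring, with the phenyl ring on C2, the methylene group on C5 and the hydrogen still on C9. C2-N7 and C5-C9, drawn as triple bonds on the left, are drawn as bonds of this new ring on the right, and the formal charges on N7 and S6 are gone.

As drawn, from left to right, this step is a 1,3-dipolar cycloaddition of a nitrile sulfide to an alkyne.

The drawing leaves three things open: where the transition state lies, how high the barrier stands, and how far the forming bonds have come there. Throughout, the level is B3LYP-D3(BJ)/def2-SVP in the gas phase, the energies are given in electronic energy and a barrier is counted from the complex of the two partners, unless something else is named. Further, the charges are IAO charges and the bond orders are of Wiberg's kind, in the IAO basis.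

Where does the transition state lie? The transition state comes at 25% of the stretch of the path in which the bonds change. The bonds to look at there are C2-C5 and S6-C9. 25% of the way along the stretch of the path in which the bonds change, the electronic energy at B3LYP-D3(BJ)/def2-SVP in the gas phase lies 17.5 kcal/mol above the complex of the two partners; C2-C5 measures 2.35 Å (bond order 0.23), S6-C9 measures 2.64 Å (0.26).

How high is the barrier? The climb comes out as a barrier of 17.5 kcal/mol above the complex of the two partners, in electronic energy at B3LYP-D3(BJ)/def2-SVP in the gas phase. Beside it stands a barrier of 20.6 kcal/mol above the complex of the two partners, in electronic energy at ωB97M-V/def2-TZVP//B3LYP-D3(BJ)/def2-SVP in the gas phase.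

How far have the two forming bonds come at the transition state? At the transition state the two forming bonds stand, on average, at 20% of their change in bond order; under 40% counts as early and over 60% as late, so it is early; the per cent of the stretch measures something else, the place on the way. The path has a single stage.

Look once more at C2-C5 and S6-C9, now on the far side of the barrier. 75% of the way along the stretch of the path in which the bonds change, the electronic energy at B3LYP-D3(BJ)/def2-SVP in the gas phase lies 31.9 kcal/mol below the complex of the two partners; C2-C5 measures 1.61 Å (bond order 1.01), S6-C9 measures 2.16 Å (0.94).

From the point at 75% of that stretch the energy has 38.5 kcal/mol yet to fall to the minimum at the product end of the path. The step as a whole has a reaction energy that comes to -70.4 kcal/mol between the minima at the two ends of the path, in electronic energy at B3LYP-D3(BJ)/def2-SVP in the gas phase.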